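Question: in `CC(C)Cc1ccc(-[c:7]2[n:4][s:9][c:5](=O)[o:2]2)cc1>>CC(C)Cc1ccc([C:7]#[N+:4][S-:9])cc1.O=[C:5]=[O:2]`, what happens to the bonds C7-O2, S9-C5, C7-N4 and C5-O2, and what barrier does this step have? The step drawn here, read from left to right, is a loss of carbon dioxide from a 1,3,4-oxathiazol-2-one to a nitrile sulfide.

Two bonds have to break, C7-O2 and S9-C5, and two further bonds gain order, C7-N4 and C5-O2. The reactant is one molecule built on a five-membered ring, with C7, N4, S9, C5 and O2 in that order around it. C7 carries a benzene ring, whose para position bears an isobutyl group, and is bonded to N4 and O2 within the ring. N4 bears no substituent and stands between C7 and S9. S9 also bears nothing outside the ring and stands between N4 and C5. C5 carries a carbonyl oxygen outside the ring and is bonded to S9 and O2. O2 links C5 back to C7. Written with localised bonds, the ring has its one double bond at C7-N4, and its other bonds are single.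

Cutting C7-O2 and S9-C5 divides the ring into two fragments, one holding C5, O2 and the carbonyl oxygen, the other holding C7, N4 and S9 with the aryl group. No new bond forms between atoms that were apart in the reactant. In the first product C5-O2 rises to a double bond, so C5 now bears two double bonds to oxygen. In the second product C7-N4 is drawn as a triple bond, N4 bears a formal positive charge, and S9 stands at the end of the chain with a formal negative charge.

Geometries from B3LYP-D3(BJ)/def2-SVP; on them electronic energies in the gas phase, barriers from the reactant at its lowest located minimum. At B3LYP/def2-SVP this step's barrier is 33.7 kcal/mol, at B3LYP-D3(BJ)/def2-SVP 33.5 kcal/mol: a move by -0.2 kcal/mol. Eight of ten of the 97 steps of its class computed alike show a move between -0.4 kcal/mol and -0.1 kcal/mol, with a median of -0.2 kcal/mol: this step lies inside that span. Between B3LYP/def2-SVP and B3LYP-D3(BJ)/def2-SVP the class's median move is small, -0.2 kcal/mol: on a next step of this class computed alike it is the allowance that counts: 0.2 kcal/mol around the barrier at B3LYP/def2-SVP with the median added, as in eight of ten or more of these steps. Tried on this step: 33.5 kcal/mol expected, 33.5 kcal/mol found at B3LYP-D3(BJ)/def2-SVP: off by 0.0 kcal/mol, inside the allowance. With the geometries unchanged, a better level, ωB97M-V/def2-TZVP, gives this step a barrier of 41.0 kcal/mol.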